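`C#CCC[NH:1][CH:9]=O`

Take the ring of four reacting atoms at the saddle point, C9, N1, H1 and H9, in this reaction: `C#CCC[NH:1][CH:9]=O>>[H][H].C#CCC[N:1]=[C:9]=O`. In this step a hydrogen-hydrogen bond forms, a carbon-hydrogen bond breaks, a hydrogen-nitrogen bond breaks and a carbon-nitrogen single bond becomes a double bond; the steps of its class, steps that start from one molecule, taken from two public data sets and computed anew, all share this pattern of bonds between the same elements. In the steps of one class the same bonds change and the same ones share an atom; the members have at most 8 non-hydrogen atoms.

What is the starting molecule? It is a formamide. C9 is the formyl carbon, with a double bond to oxygen, a single bond to N1, and H9 as its hydrogen. N1 is the amide nitrogen, and you see it bearing H1, C9 and a four-carbon chain. Trace that chain outward from N1 and you meet two methylene groups and then a terminal alkyne. Where do the two reacting hydrogens stand in the drawing? On neighbouring atoms: H1 on N1 and H9 on C9. Now read the changes by label. The N1-H1 bond breaks, and the C9-H9 bond breaks. What do you get? Two products. One is dihydrogen, whose single bond, H9-H1, is new. The other is an isocyanate. In it, C9-N1 rises to a double bond, N1 has C9 and the chain as its neighbours, and C9 has a double bond to N1 on one side and to oxygen on the other.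

Both barriers count from the minimum at the reactant end of the path, at B3LYP-D3(BJ)/def2-SVP, with geometries and harmonic frequencies of that level, as an ideal gas at 298.15 K and 1 atm; in this class one molecule passes through the saddle point. From electronic to Gibbs free energy a barrier adds three changes: zero-point energy, thermal enthalpy, and entropy times minus the temperature. The electronic barrier of this step, 83.4 kcal/mol, becomes 76.5 kcal/mol in free energy: the correction amounts to -6.9 kcal/mol. Taken alone the entropy term amounts to -0.2 kcal/mol; with one molecule, translation is kept and rotation nearly so, and what changes is vibration. The class is counted over 50 steps: their median correction is -7.0 kcal/mol, and four in five of them fall between -8.6 kcal/mol and -6.2 kcal/mol; the step told here lies inside that range. An estimate for a further step of the class: its electronic barrier with 7.0 kcal/mol taken off, give or take 1.6 kcal/mol; at least four counted steps in five bear that out. The rule's answer for this step is 76.4 kcal/mol, the calculated barrier 76.5 kcal/mol; they part by 0.1 kcal/mol: inside the margin.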